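The step under examination is drawn here: `[Pd+:4](<-[P:1](C)(c1ccccc1)C)(<-[OH:6][B-:2](O)(O)[c:3]1sccc1)[c:5]1c2c(n(n1)C)NC(=O)CN=C2c1ccccc1>>[Pd:4](<-[P:1](C)(c1ccccc1)C)(<-[OH:6][B:2](O)O)([c:5]1nn(c2NC(=O)CN=C(c21)c1ccccc1)C)[c:3]1sccc1`

The origin of energies and coordinates is OrbMol v2 (a neural network potential).

Begin at the far end of the drawing, at the thiophene ring. Its carbon C3, bonded to the ring sulfur, carries B2. Boron bears a negative charge in the drawing and holds three oxygens: two hydroxyl groups and O6, also a hydroxyl group, which gives both electrons to Pd4. The walk thus reaches the metal through oxygen, and the metal bears a positive charge. Pd4 holds two further groups. The phosphine is dimethylphenylphosphine, bound through P1. The other is a pyrazole ring, bonded to the metal through C5. This ring has a methyl group on nitrogen and shares an edge with a lactam ring, whose imine carbon carries a phenyl group.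

Of the groups on boron, the thienyl ring is the one that travels. What happens here is an aryl transfer from boron to palladium (a transmetalation). Pd4-C3 forms and C3-B2 breaks.

The drawing leaves three questions open. Does the thienyl carbon reach the metal before the transfer begins? C3 already touches Pd4 at the start, though the drawing shows no bond between the two. How do the groups sit round the metal during the transfer? At the saddle point the four atoms on Pd4 pair off, C3 across from P1 and O6 across from C5. How far has each bond travelled by then? Pd4-C3 is 2.52 Å at the start, 2.16 Å at the saddle and 2.04 Å at the end. C3-B2 moves from 1.65 Å at the start to 1.93 Å at the saddle point. At the transition state the total of the angles between the oxygens at B2 comes to 340°; it is 331° at the start and 360° at the end.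

The pyrazole ring and the oxygen keep their places on the metal. At the start Pd4-C5 is 1.97 Å, at the transition state 1.98 Å, at the end 1.97 Å, and Pd4-O6 runs from 2.12 Å at the start to 2.13 Å in the transition state. The angle C5-Pd4-O6 is 177° at the start, 175° at the saddle and 174° at the end. The angle Pd4-C3-B2 is 85° at the start and 79° in the transition state.

The potential mimics ωB97M-V in def2-TZVPD.

The energies complete the answer.

The zero is the first minimum, in gas-phase electronic energy.

The forward step has an 8.6 kcal/mol barrier.

The path began from one starting conformer.

The second minimum sits 7.6 kcal/mol below the first. The profile also carries a return barrier of 16.2 kcal/mol.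

No further arrangement of the groups round palladium was computed.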